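Let us start with the drawing, `CC(=O)O[C:2]1=[CH:3][CH2:6]S[CH2:8]1>>CC(=O)O[c:2]1[cH:3][cH:6]s[cH:8]1.[H][H]`, and read off what sits where. The ring has five atoms, one of them sulfur. The ester group hangs on C2 through its oxygen, and C2 carries the ring double bond to C3. C8 stands next to C2 and C6 next to C3, and the sulfur joins C6 to C8. C6 carries H6 and C8 carries H8, the two hydrogens we follow. From the two sides of the arrow we can say that H6-C6 breaks, C8-H8 breaks and H6-H8 forms. As drawn, from left to right, this step is a loss of dihydrogen from a five-membered ring (a 1,4-elimination across the ring).

Now we set out what a forecaster made of these structures. The forecaster pictured electrons moving in a cycle through the breaking and forming bonds and the ring, and it expected a path in one stage. The forecaster reasoned that two strong carbon-hydrogen bonds would have to stretch at once and that the hydrogens would have to reach across the sulfur. It argued that this stretching and reaching would be what the barrier pays for. It expected the ester oxygen on C2 to ease a positive charge relayed from C6 through C3, and it expected no such relief at C8. The forecaster inferred that H6-H8 would change before C8-H8. It assumed an exothermic step with heavy bond reorganization, and it concluded that the transition state should be central.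

Before we follow the path we fix our terms: the level is B3LYP-D3(BJ)/def2-SVP in the gas phase and the energies are given in electronic energy, unless something else is named; a barrier is counted from the minimum at the reactant end of the path. The bond orders are of Wiberg's kind, in the IAO basis.

We put our eye on H6 and H8 and on their carbons, C6 and C8. At 7% of the stretch of the path in which the bonds change the electronic energy at B3LYP-D3(BJ)/def2-SVP in the gas phase is 36.7 kcal/mol above the minimum at the reactant end of the path, with H6-H8 at 1.50 Å (bond order 0.06), H6-C6 at 1.24 Å (0.85), C8-H8 at 1.24 Å (0.85).

Where does the transition state lie? The transition state lies at 36% of the stretch of the path in which the bonds change. The blind forecast that the transition state would be central holds: judged by how far the bond changes have come, the transition state is central.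

How high is that saddle? The climb comes out as a barrier of 61.6 kcal/mol in electronic energy above the minimum at the reactant end of the path at B3LYP-D3(BJ)/def2-SVP in the gas phase, beside a barrier of 64.8 kcal/mol in electronic energy above the minimum at the reactant end of the path at ωB97M-V/def2-TZVP//B3LYP-D3(BJ)/def2-SVP in the gas phase. On the height, the blind forecast of 47.0 kcal/mol for the barrier in electronic energy above the minimum at the reactant end of the path at B3LYP-D3(BJ)/def2-SVP in the gas phase lies 14.6 kcal/mol under the calculated value.

And how do the two bonds to carbon compare at the saddle? At the transition state, C8-H8 and H6-C6 are about equally far along.

What do they do over the whole stretch? Along the path C8-H8 and H6-C6 change together. Turning to the sequence, the blind forecast that H6-H8 would change before C8-H8 along the path has the bond orders leaning against it: they put C8-H8 slightly ahead, though not by enough on every measure for a firm call. The forecast that the path would run in one stage holds: along the path the bonds change in one stage.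

The bond to watch next is H6-H8, with H6-C6 and C8-H8 beside it. At 52% of the stretch of the path in which the bonds change the electronic energy at B3LYP-D3(BJ)/def2-SVP in the gas phase is 57.9 kcal/mol above the minimum at the reactant end of the path, with H6-H8 at 0.88 Å (bond order 0.68), H6-C6 at 1.71 Å (0.24), C8-H8 at 1.70 Å (0.24).

At 52% of that stretch the path is not yet at its end: the energy there lies 41.1 kcal/mol above the minimum at the product end of the path. The calculation gives a 16.8 kcal/mol reaction energy in electronic energy between the minima at the two ends of the path at B3LYP-D3(BJ)/def2-SVP in the gas phase. The forecaster's assumption of an exothermic step does not hold at this level: the step is uphill.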